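On the nitrone `[CH2:5]=[N+:4]([O-:3])C1CC1` the nitrogen N4 carries a cyclopropyl group and has two reacting atoms as neighbours: the oxygen O3, drawn with a formal negative charge, and the methylene carbon C5, joined to N4 by a double bond, with the formal positive charge on N4. The other reactant, `[CH:7]#[C:2]CCOC(C)=O`, is a terminal alkyne. Its end carbon C7 bears one hydrogen, while the inner carbon C2 bears a chain in which two methylene groups separate C2 from the oxygen of the ester group.

The reaction as drawn runs `C1CC1[N+:4](=[CH2:5])[O-:3].CC(=O)OCC[C:2]#[CH:7]>>CC(=O)OCC[C:2]1=[CH:7][CH2:5][N:4](C2CC2)[O:3]1`. The step drawn here, read from left to right, is a 1,3-dipolar cycloaddition of a nitrone to an alkyne.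

Reading the two sides against each other, two bonds form, C5-C7 and O3-C2. C5-N4 drops to a single bond, and C7-C2, triple on the left, is drawn double on the right. N4-O3 is drawn single on both sides. The product `CC(=O)OCC[C:2]1=[CH:7][CH2:5][N:4](C2CC2)[O:3]1` holds a five-membered ring with its oxygen bonded to its nitrogen, attached to the three-membered ring of the cyclopropyl group. In that five-membered ring the chain with the ester group stays on C2, now bonded to O3, and the hydrogen stays on C7, now bonded to C5. What the drawing leaves open is the course of the path: where the transition state lies, how the forming bonds stand there, and how high the barrier is.

The setting, unless another is named: electronic energy, B3LYP-D3(BJ)/def2-SVP, the gas phase, with a barrier measured from the complex of the two partners. Throughout, by bond order is meant the Wiberg bond order in the IAO basis.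

The atoms to look at are the two pairs joined in the product, C5 with C7 and O3 with C2. What separates them at the opening of the stretch in which the bonds change? Once 3% of the stretch of the path in which the bonds change lies behind, the electronic energy at B3LYP-D3(BJ)/def2-SVP in the gas phase has come to 7.6 kcal/mol above the complex of the two partners; C5-C7 measures 2.59 Å (bond order 0.07), O3-C2 measures 2.51 Å (0.06).

Where does the transition state lie? The transition state comes at 40% of the stretch of the path in which the bonds change. What separates the same pairs at that point? Once 40% of the stretch of the path in which the bonds change lies behind, the electronic energy at B3LYP-D3(BJ)/def2-SVP in the gas phase has come to 16.9 kcal/mol above the complex of the two partners; C5-C7 measures 2.10 Å (bond order 0.40), O3-C2 measures 2.17 Å (0.29). How far have the two forming bonds come on the scale of bond order? At the transition state the two forming bonds stand, on average, at 33% of their change in bond order; under 40% counts as early and over 60% as late, so it is early; the per cent of the stretch measures something else, the place on the way. How high is the barrier? The path carries a barrier of 16.9 kcal/mol above the complex of the two partners, in electronic energy at B3LYP-D3(BJ)/def2-SVP in the gas phase, and beside it stands a barrier of 19.9 kcal/mol above the complex of the two partners, in electronic energy at ωB97M-V/def2-TZVP//B3LYP-D3(BJ)/def2-SVP in the gas phase.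

Along the path the bonds change in one stage.

On the product side of the transition state, look again at C5 and C7, and at O3 and C2. Once 97% of the stretch of the path in which the bonds change lies behind, the electronic energy at B3LYP-D3(BJ)/def2-SVP in the gas phase has come to 28.7 kcal/mol below the complex of the two partners; C5-C7 measures 1.54 Å (bond order 0.98), O3-C2 measures 1.48 Å (0.94).

At 97% of that stretch the path is not yet at its end: the energy there lies 9.1 kcal/mol above the minimum at the product end of the path. The calculation gives a reaction energy of -37.8 kcal/mol between the minima at the two ends of the path, in electronic energy at B3LYP-D3(BJ)/def2-SVP in the gas phase.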